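Five atoms make up the ring in which the bonds change at the saddle point of this step: `Br[C:9]#[N+:4][O-:7].COC(=O)[C:1](Br)=[CH2:2]>>COC(=O)[C@@:1]1(Br)[O:7][N:4]=[C:9](Br)[CH2:2]1`. Three of them, C9, N4 and O7, come from `[O-:7][N+:4]#[C:9]Br`, a nitrile oxide with a bromine on its carbon. The other two, C1 and C2, are the alkene carbons of `[CH2:2]=[C:1](Br)C(=O)OC`, a methyl acrylate with a bromine on the inner carbon. I read this the way I read any scheme on a whiteboard: find the two ends of each partner, then see which end meets which. The nitrile oxide has a carbon end, C9, and an oxygen end, O7, with N4 between them. The alkene has C1, which carries the bromine and the ester group, and C2, a methylene end. In the drawn product C9 is joined to C2, and O7 is joined to C1. So the oxygen lands on the substituted alkene carbon, and the methylene end lands on the carbon of the nitrile oxide.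

What comes out is a five-membered ring, running O7, N4, C9, C2, C1 and back to O7. Nothing leaves: every atom of both partners is still there in the product. No hydrogen moves either, and C2 keeps its two hydrogens as the ring methylene. C9 keeps its bromine and goes from two neighbours to three: the bromine, N4 and C2. C1 keeps its bromine and its ester group and picks up O7, so it now holds four different groups and is a stereocentre, drawn as one hand. The formal plus on N4 and the formal minus on O7 are gone in the product as drawn. At the transition state of this ring closure, the ester carbonyl group is s-cis to the reacting C1-C2 double bond.

Each number in a solvent rests on single points at the gas-phase geometries, in electronic energy at B3LYP-D3(BJ)/def2-SVP, and is set against the gas phase; the barrier is counted from the complex of the two partners; up to 0.5 kcal/mol counts as about the same. The calculation gives this ring closure a barrier of 9.7 kcal/mol in the gas phase. For acetonitrile, the conductor-like model lowers the barrier by 0.3 kcal/mol; SMD lowers it by 1.0 kcal/mol: the first counts as about the same as in the gas phase. For toluene, the conductor-like model lowers the barrier by 0.1 kcal/mol; SMD lowers it by 0.6 kcal/mol: the first counts as about the same as in the gas phase. Between the two solvents in the conductor-like model the barrier differs by 0.2 kcal/mol, which counts as about the same. Charges are IAO charges. The labelled atoms are C9, N4 and O7 of the nitrile oxide and C1 and C2 of the alkene: C9-C2 and O7-C1 form, the C9-N4 triple bond drops to a double bond, and C2-C1 drops to a single bond. At the transition state the labelled atoms bear 0.20 e less charge, signs aside, than at the reactant end of the path. In every 100 steps computed alike whose labelled atoms bear over 0.10 e less charge, signs aside, at the transition state, acetonitrile in the conductor-like model lowers the barrier in 31, raises it in 32 and leaves it about the same in 37: this step belongs to the 37 with about the same barrier; in SMD acetonitrile lowers this step's barrier.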